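`Clc1ccc(/[CH:9]=[CH:5]/[CH:2]=[CH:3]\[CH:4]=[CH2:8])cc1`

As drawn, a para-chlorophenyl group and one hydrogen sit on C9 at one end of an open carbon chain, and the other end, C8, is a methylene end bearing two hydrogens: `Clc1ccc(/[CH:9]=[CH:5]/[CH:2]=[CH:3]\[CH:4]=[CH2:8])cc1>>Clc1ccc([C@@H:9]2[CH2:8][CH:4]=[CH:3][CH:2]=[CH:5]2)cc1`. The step drawn here, read from left to right, is a 6 pi electrocyclic ring closure. The reactant, `[CH2:8]=[CH:4]/[CH:3]=[CH:2]\[CH:5]=[CH:9]\c1ccc(Cl)cc1`, is a triene whose six chain carbons run in the order C9, C5, C2, C3, C4, C8, with the aryl ring attached at C9. Along that chain, C5-C9, C3-C2 and C8-C4 are drawn as double bonds, and C2-C5 and C4-C3 as single bonds. The double bond C5-C9 is drawn trans, with the aryl group and C2 on opposite sides. The central double bond C3-C2 is drawn cis, with C5 and C4 on the same side. Each of C5, C2, C3 and C4 carries one hydrogen and no other group. The chlorine stands on the aryl ring, para to the ring carbon joined to C9, and is attached to none of the six chain atoms. Reactant and product are isomers. The new bond is C8-C9, which joins the two ends of the chain. C8-C4 drops to a single bond, C3-C2 drops to a single bond and C5-C9 drops to a single bond. C4-C3 rises to a double bond and C2-C5 rises to a double bond. The product, `Clc1ccc([C@H:9]2[CH:5]=[CH:2][CH:3]=[CH:4][CH2:8]2)cc1`, is a cyclohexadiene, a six-membered carbon ring in which C8 is now a ring methylene and C9 is a stereocentre bearing the para-chlorophenyl group and one hydrogen. Gas phase, electronic energies, barriers from the reactant at its lowest located minimum; the geometries come from B3LYP-D3(BJ)/def2-SVP. At B3LYP/def2-SVP this step's barrier is 31.3 kcal/mol, at B3LYP-D3(BJ)/def2-SVP 28.1 kcal/mol: a move by -3.2 kcal/mol. That move has a median of -1.5 kcal/mol in its class (171 steps computed alike) and runs from -3.3 kcal/mol to -1.0 kcal/mol in eight of ten: this step lies inside that span. A next step of this class computed alike: its barrier at B3LYP/def2-SVP plus the class's median, give or take 1.8 kcal/mol, is what to expect at B3LYP-D3(BJ)/def2-SVP: it held in eight of ten or more of these steps. For this step too the sum came within the allowance: 29.8 kcal/mol, 1.7 kcal/mol from its barrier at B3LYP-D3(BJ)/def2-SVP.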